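Let us start with what the forecaster had in front of it: the structures, the bonds that change, the level, the medium and the question, with no number of any kind. Here is the step as drawn: `CC(=O)[CH:4]=[N+:1]=[N-:8].CC[C:9]#[C:7]C>>CC[C:9]1=[C:7](C)[C@H:4](C(C)=O)[N:1]=[N:8]1`. As drawn, from left to right, this step is a 1,3-dipolar cycloaddition of a diazo compound to an alkyne. Partner A is `CC(=O)[CH:4]=[N+:1]=[N-:8]`, which bears N1, C4 and N8, and partner B is `C[C:7]#[C:9]CC`, which bears C7 and C9.

We read the left-hand side slowly. C4 bears the acetyl group and one hydrogen, and it is bonded to N1, which carries the formal positive charge. N8 is the end nitrogen, with the formal negative charge. C9 bears the ethyl group and C7 the methyl group, and these two carbons share the triple bond. On the right-hand side stands a ring of five atoms: C4, N1, N8, C9 and C7. Two new bonds close that ring, C4-C7 and N8-C9. The ring holds a double bond between N1 and N8 and another between C7 and C9, while C4-N1 drops from a double to a single bond and C4 keeps its acetyl group.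

The forecaster reasoned that the carbon end of the dipole was the more reactive end. So the forecaster expected a shorter forming C4-C7 and a longer forming N8-C9 at the transition state. The forecaster judged an internal dialkyl alkyne to be a slow partner for a diazo compound. It reasoned that joining two molecules into one would cost entropy that the prereaction complex would only partly repay. The forecaster inferred a figure for the free-energy barrier above the complex from those two arguments. The forecaster reasoned that trading two pi bonds for two sigma bonds and a ring would make the step strongly exothermic. The forecaster concluded that the transition state would be central.

Now we open the calculation and draw the saddle point on the board. The optimised structure has a single imaginary frequency of 451i cm-1, and the path has a single stage.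

We take the carbon-carbon contact and write down a C4-C7 distance of 2.29 Å at the transition state. The forecast of 2.25 Å for C4-C7 came out 0.04 Å too short, which counts as a hit.

For the contact at the nitrogen end, the calculation has an N8-C9 distance of 2.20 Å. The forecast of 2.50 Å for N8-C9 came out 0.30 Å too long.

For scale we add a C4-C7 distance of 1.51 Å at the product end of the path and an N8-C9 distance of 1.43 Å. Then we look at the motion that carries the system across the saddle. Of the stretching of the two forming bonds in the imaginary mode, C4-C7 makes up 59%.

Next we turn to bond orders, and the bond orders are of Wiberg's kind, in the IAO basis and the charges are IAO charges, at B3LYP-D3(BJ)/def2-SVP. The two new contacts stand at C4-C7 with a bond order of 0.28 at the transition state and N8-C9 with a bond order of 0.30. Among the bonds that the partners bring with them, the calculation has C4-N1 with a bond order of 1.25, C7-C9 with a bond order of 2.45 and N1-N8 with a bond order of 2.27. How far has the ring come at this point? At the transition state, C4-C7 and N8-C9 are about equally far along, and the two forming bonds have made 28% of their change in bond order on average at the transition state. On where the saddle point stands along the path: the blind forecast that the transition state would be central does not hold: this is an early transition state.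

A look at charge comes next. C4 starts with a charge of -0.27 e on C4 at the reactant end of the path and arrives at a charge of -0.18 e on C4 at the transition state. The saddle point leaves a net charge of 0.01 e on partner A at the transition state and a net charge of -0.01 e on partner B at the transition state. We also write up the frontier orbitals of the separate molecules. The gap from the HOMO of partner A to the LUMO of partner B at B3LYP-D3(BJ)/def2-SVP, 8.1 eV, is larger than the gap from the HOMO of partner B to the LUMO of partner A at B3LYP-D3(BJ)/def2-SVP, 4.6 eV.

Now we need energies, and here the level is ωB97M-V/def2-TZVP//B3LYP-D3(BJ)/def2-SVP in the gas phase, energies are told in free energy (low modes after Grimme, 1 M) and a barrier is measured from the complex of the two partners, save where something else is named. The step as a whole comes with a -35.8 kcal/mol reaction energy at ωB97M-V/def2-TZVP//B3LYP-D3(BJ)/def2-SVP in the gas phase, in free energy (low modes after Grimme, 1 M), between the minima at the two ends of the path. We then split the climb to the saddle point into its parts. The 22.2 kcal/mol of electronic energy to distort partner A, the 12.3 kcal/mol of electronic energy to distort partner B and the electronic interaction energy of -18.4 kcal/mol between them add up to the barrier of 16.1 kcal/mol in electronic energy above the separated molecules at B3LYP-D3(BJ)/def2-SVP in the gas phase.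

The final number on the board is a barrier of 27.6 kcal/mol at ωB97M-V/def2-TZVP//B3LYP-D3(BJ)/def2-SVP in the gas phase, in free energy (low modes after Grimme, 1 M), above the complex of the two partners. The blind forecast of 25.0 kcal/mol for the barrier in free energy (low modes after Grimme, 1 M) above the complex of the two partners at ωB97M-V/def2-TZVP//B3LYP-D3(BJ)/def2-SVP in the gas phase came out 2.6 kcal/mol too low.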